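`COc1ccc([C:4]2=[CH:8][CH2:6][O:5][C:2](=O)[C@H:9]2C)cc1`

The bonds that have to break are C9-C2 and C6-O5, in the reaction `COc1ccc([C:4]2=[CH:8][CH2:6][O:5][C:2](=O)[C@H:9]2C)cc1>>COc1ccc(/[C:4]([CH:8]=[CH2:6])=[CH:9]\C)cc1.O=[C:2]=[O:5]`. The reactant `COc1ccc([C:4]2=[CH:8][CH2:6][O:5][C:2](=O)[C@H:9]2C)cc1` holds a six-membered ring with one oxygen atom among its members. Going round that ring, C4 is doubly bonded to C8, C8 is joined to the methylene carbon C6, C6 to the ring oxygen O5, O5 to the carbonyl carbon C2, C2 to C9, and C9 back to C4. C2 also carries the carbonyl oxygen, C9 carries a methyl group, and C4 carries a phenyl ring with a methoxy group in the para position. Cutting C9-C2 and C6-O5 opens the ring at two places, and the fragment holding C2 and O5 leaves as carbon dioxide `O=[C:2]=[O:5]`. The remaining four ring atoms, C4, C8, C6 and C9, stay in the diene `[CH2:6]=[CH:8]/[C:4](=[CH:9]/C)c1ccc(OC)cc1`. In the drawn products, C9-C4 rises to a double bond, C8-C6 rises to a double bond and O5-C2 rises to a double bond, while C4-C8 drops to a single bond. Each new double bond lies along a bond already present in the ring. The step drawn here, read from left to right, is a retro-hetero-Diels-Alder loss of carbon dioxide from a 3,6-dihydro-2-pyranone to a diene.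

The drawing alone leaves the energies and the order of events open. To follow the path, note that the level is B3LYP-D3(BJ)/def2-SVP in the gas phase and the energies are given in electronic energy, unless something else is named; a barrier is counted from the minimum at the reactant end of the path. Throughout, the bond orders are of Wiberg's kind, in the IAO basis.

The atoms to watch are C9 and C2, and also C6 and O5, and in the calculation at 23% of the stretch of the path in which the bonds change the electronic energy at B3LYP-D3(BJ)/def2-SVP in the gas phase is 25.9 kcal/mol above the minimum at the reactant end of the path, with C9-C2 at 1.58 Å (bond order 0.87), C6-O5 at 1.89 Å (0.63).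

How high is the barrier that the path has to pass? The calculation finds a barrier in electronic energy above the minimum at the reactant end of the path at B3LYP-D3(BJ)/def2-SVP in the gas phase that comes to 34.2 kcal/mol. Beside it stands a barrier in electronic energy above the minimum at the reactant end of the path at ωB97M-V/def2-TZVP//B3LYP-D3(BJ)/def2-SVP in the gas phase that comes to 40.5 kcal/mol.

Where on the stretch of bond change does the transition state lie? The transition state lies at 49% of the stretch of the path in which the bonds change. Judged by how far the bond changes have come, the transition state is central. Which of the two breaking bonds has come further at that point? C6-O5 is further along than C9-C2 at the transition state.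

Do C6-O5 and C9-C2 change together or one after the other? Along the path C6-O5 changes before C9-C2. In the computed path, C6-O5 is half changed at 36% of the stretch of the path in which the bonds change, and C9-C2 is half changed at 61% of that stretch. The path has a single stage.

For C9-C2 and C6-O5 once more, at 97% of the stretch of the path in which the bonds change the electronic energy at B3LYP-D3(BJ)/def2-SVP in the gas phase is 13.5 kcal/mol above the minimum at the reactant end of the path, with C9-C2 at 2.36 Å (bond order 0.09), C6-O5 at 2.56 Å (0.02). The point at 97% of that stretch is not the path's end: its energy stands 16.4 kcal/mol above the minimum at the product end of the path. The step carries a reaction energy of -2.9 kcal/mol in electronic energy between the minima at the two ends of the path at B3LYP-D3(BJ)/def2-SVP in the gas phase.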